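The bonds to be made and broken, each named below by its atom labels, are those of the reaction `C[C:6](N)=[N+:2]=[CH-:7].C[CH3:3]>>C[C:6](N)([N:2]=[CH2:7])[CH2:3]C`. The steps classed with this one are steps that start from two molecules, taken from a public data set and computed anew; they share one pattern of bonds with it: a carbon-carbon bond forms, a carbon-hydrogen bond forms, a carbon-hydrogen bond breaks and a carbon-nitrogen double bond becomes a single bond. In the steps of one class the same bonds change and the same ones share an atom; the members have at most 9 non-hydrogen atoms. C6-C3 and C7-H3 form in this step, C3-H3 breaks, and C6-N2 drops to a single bond. One reactant is a small open-chain cation-anion system whose reacting core is the chain C6, N2 and C7, joined by two double bonds. C6 carries a methyl group and an amino group. N2 stands in the middle of the chain, bears no hydrogen and carries a positive formal charge. C7, at the end of the chain, bears one hydrogen and a negative formal charge. The other reactant is ethane, in which C3 is one of the two carbons and H3 is one of the three hydrogens on C3. The new bonds lie at the two ends of the chain: C6 takes the carbon of ethane, and C7 takes its hydrogen. In the product, `[CH2:7]=[N:2][C:6](C)(N)[CH2:3]C`, C6 is a saturated carbon bearing the methyl group, the amino group, N2 and an ethyl group attached through C3. C7 is a terminal methylene carbon that now bears the former H3, and N2 and C7 are both neutral.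

Counted from the separated molecules: electronic energies, gas phase, geometries from B3LYP-D3(BJ)/def2-SVP throughout. The barrier of this step: 33.7 kcal/mol at M06-2X/def2-TZVP; 32.2 kcal/mol at ωB97M-V/def2-TZVP; the move, -1.5 kcal/mol. Of its class 54 steps are computed alike: for them that move has a median of -1.4 kcal/mol, and eight of ten lie between -2.1 kcal/mol and -0.5 kcal/mol: this step lies inside that span. For a next step of this class computed alike, add the class's median to its barrier at M06-2X/def2-TZVP and allow 0.9 kcal/mol either way for the barrier at ωB97M-V/def2-TZVP: the sum lay that near in eight of ten or more of the steps counted. This step itself: 33.7 kcal/mol at M06-2X/def2-TZVP against 32.2 kcal/mol at ωB97M-V/def2-TZVP, 1.5 kcal/mol apart; with the median added 32.3 kcal/mol, 0.1 kcal/mol apart: within the allowance. The 54 steps counted include this step.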